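In `C[C:10]1=[CH:8][CH:13]=[C:7](C(F)(F)F)[CH2:6][CH2:4]1` the reacting carbons are the two ring methylene carbons C6 and C4: C6 stands next to C7, which bears the trifluoromethyl group, and C4 stands next to C10, which bears the methyl group. In `N#C/[CH:11]=[CH:5]\C#N` the reacting carbons are C11 and C5, joined by a double bond; each bears one cyano group and one hydrogen, and the two cyano groups stand cis as drawn. The step as drawn is `C[C:10]1=[CH:8][CH:13]=[C:7](C(F)(F)F)[CH2:6][CH2:4]1.N#C/[CH:11]=[CH:5]\C#N>>C[c:10]1[cH:8][cH:13][c:7](C(F)(F)F)[cH:6][cH:4]1.N#C[CH2:11][CH2:5]C#N`. As drawn, from left to right, this step is a transfer of two hydrogens from a dihydroarene to an alkene, drawn as one step.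

The six-membered ring of the first molecule holds two double bonds, C10-C8 and C13-C7, linked through the single bond C8-C13, and the two methylene carbons complete the ring between C7 and C10. Of the two hydrogens on C6, H6 passes to C11: H6-C6 breaks and H6-C11 forms. Of the two hydrogens on C4, H4 passes to C5: C4-H4 breaks and H4-C5 forms. The two hydrogens leave neighbouring ring carbons and arrive on the two carbons of one double bond. In `C[c:10]1[cH:8][cH:13][c:7](C(F)(F)F)[cH:6][cH:4]1` the ring is a benzene ring: C6-C4 gains double-bond character, as do C6-C7, C4-C10 and C8-C13, and C6 and C4 now each bear one hydrogen. In `N#C[CH2:11][CH2:5]C#N` C11-C5 has dropped to a single bond, and C11 and C5 are now methylene carbons, each with its cyano group.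

On geometries from B3LYP-D3(BJ)/def2-SVP throughout: electronic energies in the gas phase, with barriers from the separated molecules. From M06-2X/def2-TZVP to ωB97M-V/def2-TZVP this step's barrier goes from 29.3 kcal/mol to 30.4 kcal/mol: by +1.1 kcal/mol. For that change the class's median is +1.3 kcal/mol over 50 steps computed alike; eight of ten lie between +0.9 kcal/mol and +1.7 kcal/mol; this step lies inside that span. The class's median added to the barrier at M06-2X/def2-TZVP estimates the barrier at ωB97M-V/def2-TZVP for a next step computed alike, 0.4 kcal/mol being the allowance: for eight of ten or more of the counted steps the allowance was enough. With no median added, this step's two barriers, 29.3 kcal/mol and 30.4 kcal/mol, are 1.1 kcal/mol apart; with the median added the sum reads 30.6 kcal/mol and misses by 0.2 kcal/mol: within the allowance. This step is one of the 50 steps counted.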